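Which bonds have to be made, and which broken, in `Br[c:8]1o[cH:7][cH:4][cH:9]1.c1csc([CH:3]=[O:1])c1>>Br[C@:8]12O[C@H:7]([CH:4]=[CH:9]1)[C@@H:3](c1cccs1)[O:1]2`?

As drawn, from left to right, this step is a hetero-Diels-Alder reaction of a diene with a heterodienophile.

Two bonds form: C7-C3 and C8-O1. Every other change is one of order: C7-C4, C9-C8 and C3-O1 each drop to a single bond, and C4-C9 rises to a double bond. So nothing has to break outright. You lose two double bonds of the diene and the double bond of the aldehyde, and you gain one double bond in a new place.

Where do these atoms sit? The diene is `Br[c:8]1[cH:9][cH:4][cH:7]o1`, a furan ring of five atoms: C8, C9, C4, C7 and the ring oxygen. Look at its two ends, C7 and C8, both bonded to that oxygen. C7 bears a hydrogen and C8 bears the bromine, while C4 and C9 each bear a hydrogen. The heterodienophile is `[O:1]=[CH:3]c1cccs1`, an aldehyde. C3 is its carbonyl carbon and O1 its carbonyl oxygen. C3 also bears a hydrogen and a thiophene ring, joined through the ring carbon next to the sulfur.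

Which end meets which? The carbon C3 meets C7, the end with the hydrogen, and the oxygen O1 meets C8, the end with the bromine.

What is new in `Br[C@@:8]12[CH:9]=[CH:4][C@@H:7](O1)[C@@H:3](c1cccs1)[O:1]2`? It is a bicycle with C7 and C8 as bridgeheads, linked by three bridges: the former furan oxygen, the pair C4 and C9, and the pair C3 and O1. C8 now bears the bromine and two oxygens, and C3 bears its hydrogen, the thiophene ring, O1 and C7.

On geometries from B3LYP-D3(BJ)/def2-SVP throughout: electronic energies in the gas phase, with barriers from the separated molecules.

26.9 kcal/mol at B3LYP-D3(BJ)/def2-SVP, 30.6 kcal/mol at B3LYP-D3(BJ)/def2-TZVP: this step's barrier moves by +3.7 kcal/mol between the two.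

The 638 steps of its class computed alike show +3.9 kcal/mol in the median for that change, eight of ten between +3.0 kcal/mol and +4.9 kcal/mol: this step lies inside that span.

A next step of this class computed alike: its barrier at B3LYP-D3(BJ)/def2-SVP plus the class's median, give or take 1.0 kcal/mol, is what to expect at B3LYP-D3(BJ)/def2-TZVP: it held in eight of ten or more of these steps.

Held against this step: the sum, 30.8 kcal/mol, lies 0.2 kcal/mol from the barrier at B3LYP-D3(BJ)/def2-TZVP, 30.6 kcal/mol: inside the allowance.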